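Student: How does this allyl ketene acetal rearrange along its boat path, and where on that path does the top of the hill lie?

Start with what the drawing of `CO[C:3]([O:1][C@H:8](C1CCC1)[CH:6]=[CH2:9])=[CH2:2]` tells you. C3 carries a methoxy group, a double bond to the methylene carbon C2, and the oxygen O1. O1 is bonded to C8, a stereocentre that bears a cyclobutyl ring and the vinyl group made of C6 and the methylene end C9. In the product `CO[C:3](=[O:1])[CH2:2][CH2:9]/[CH:6]=[CH:8]/C1CCC1` the two methylene ends are joined, so C2-C9 forms. O1 is no longer attached to C8, so O1-C8 breaks. C3-O1 rises to a double bond and becomes the carbonyl of a methyl ester, while C2-C3 drops to a single bond. On the allyl side C8-C6 rises to a double bond and C6-C9 drops to a single bond. The reacting atoms make a ring of six atoms at the transition state, and on this path that ring is a boat.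

What would one expect from the structures alone? The forecaster reasoned that a pericyclic shift of this kind would run through a single transition state in one stage. It reasoned that the methoxy group on C3 should stabilise the developing carbonyl, and that cleavage of the carbon-oxygen bond should therefore come before formation of the carbon-carbon bond. The forecaster thought that the energy released would pull the transition state toward the reactant side, but that the cyclobutyl group in the boat would push it back. Its guess for the position was therefore central. The forecaster argued that the boat should cost more than the chair, so it guessed a barrier above what it would give a chair path.

Now walk the path. Two conventions come beforehand: what follows is electronic energy at B3LYP-D3(BJ)/def2-SVP in the gas phase wherever nothing else is named, with each barrier counted from the minimum at the reactant end of the path, and the charges are IAO charges and the bond orders are of Wiberg's kind, in the IAO basis. Look at the two ends of the six-atom chain near the start of the stretch: at 3% of the stretch of the path in which the bonds change the electronic energy at B3LYP-D3(BJ)/def2-SVP in the gas phase is 10.6 kcal/mol above the minimum at the reactant end of the path, with C2-C9 at 2.94 Å (bond order 0.02), O1-C8 at 1.50 Å (0.83). The next thing to watch is the oxygen-carbon link and the gap between the methylene carbons near the middle of the stretch: at 49% of that stretch the energy is 17.4 kcal/mol, with C2-C9 at 2.47 Å (bond order 0.36), O1-C8 at 2.04 Å (0.28).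

Between these two points lies the summit, and the transition state comes at 36% of the stretch of the path in which the bonds change. On its position, the blind forecast that the transition state would be central does not hold: judged by how far the bond changes have come, the transition state is early. There, at the transition state, O1-C8 is further along than C2-C9. Turning to the sequence: the blind forecast that O1-C8 would change before C2-C9 along the path holds: along the path C2-C9 lags behind O1-C8. The forecast that the path would run in one stage holds: along the path the bonds change in one stage.

How high is the summit? The path's own top amounts to a 19.1 kcal/mol barrier in electronic energy above the minimum at the reactant end of the path at B3LYP-D3(BJ)/def2-SVP in the gas phase. A single-point energy on the same geometries yields a 24.9 kcal/mol barrier in electronic energy above the minimum at the reactant end of the path at ωB97M-V/def2-TZVP//B3LYP-D3(BJ)/def2-SVP in the gas phase. As for the height, the blind forecast of 31.0 kcal/mol for the barrier in electronic energy above the minimum at the reactant end of the path at B3LYP-D3(BJ)/def2-SVP in the gas phase came out 11.9 kcal/mol too high.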